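How high is the barrier when `CC=C=O` meets `O=CC(F)F`, and how far does that number differ from one level of theory to another?

Good question, and the drawn structures are the place to begin. In `C[CH:9]=[C:6]=O`, C9 carries a methyl group and one hydrogen and is double-bonded to C6, which also has a double bond to its own oxygen. In `FC(F)[CH:7]=[O:1]`, C7 carries a difluoromethyl group and one hydrogen and is double-bonded to O1. The product `C[C@@H:9]1[C:6](=O)[O:1][C@H:7]1C(F)F` holds a four-membered ring. Two bonds form on the way there, C9-C7 and C6-O1, while C9-C6 drops to a single bond and C7-O1 drops to a single bond. The methyl group stays on C9, and the difluoromethyl group stays on C7.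

The saddle point of this step and the minima on both sides were optimised at B3LYP-D3(BJ)/def2-SVP in the gas phase. Every other level here is a single-point energy on those same structures. Two questions are now open. How high does the saddle point lie above the separated molecules? How far apart do the levels place it?

One convention comes ahead of the numbers: unless something else is named, an energy here is an electronic energy at B3LYP-D3(BJ)/def2-SVP in the gas phase, and a barrier is counted from the separated molecules.

Let us take the shifts before the barriers themselves, one level after another, with the related functional names side by side. Going from B3LYP-D3(BJ)/def2-SVP to B3LYP/6-31G(d)//B3LYP-D3(BJ)/def2-SVP, in electronic energy in the gas phase, raises the barrier, counted from the separated molecules, by 3.2 kcal/mol. The neighbouring level carries the basis set of the optimisation, and here going from B3LYP-D3(BJ)/def2-SVP to B3LYP/def2-SVP//B3LYP-D3(BJ)/def2-SVP, in electronic energy in the gas phase, raises the barrier, counted from the separated molecules, by 4.9 kcal/mol. Now for a level that changes the basis set alone: going from B3LYP-D3(BJ)/def2-SVP to B3LYP-D3(BJ)/def2-TZVP//B3LYP-D3(BJ)/def2-SVP, in electronic energy in the gas phase, raises the barrier, counted from the separated molecules, by 2.5 kcal/mol. Two other functionals close the row. For one of them, going from B3LYP-D3(BJ)/def2-SVP to M06-2X/6-31G(d)//B3LYP-D3(BJ)/def2-SVP, in electronic energy in the gas phase, raises the barrier, counted from the separated molecules, by 1.4 kcal/mol. For the other, going from B3LYP-D3(BJ)/def2-SVP to ωB97X-D/6-311+G(d,p)//B3LYP-D3(BJ)/def2-SVP, in electronic energy in the gas phase, raises the barrier, counted from the separated molecules, by 4.6 kcal/mol.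

So where do the barriers themselves stand? In the calculation, the barrier in electronic energy above the separated molecules in the gas phase, always with the saddle point and the minima on both sides as optimised at B3LYP-D3(BJ)/def2-SVP, comes to 17.6 kcal/mol at B3LYP-D3(BJ)/def2-SVP, 20.9 kcal/mol at B3LYP/6-31G(d), 22.5 kcal/mol at B3LYP/def2-SVP, 20.1 kcal/mol at B3LYP-D3(BJ)/def2-TZVP, 19.1 kcal/mol at M06-2X/6-31G(d) and 22.2 kcal/mol at ωB97X-D/6-311+G(d,p).

Now the far end of the step, the product against the separated molecules. For this comparison the calculation gives a reaction energy of -39.9 kcal/mol in electronic energy between the separate, relaxed molecules of the two sides at B3LYP-D3(BJ)/def2-SVP in the gas phase. In the same order of levels, next stands a reaction energy of -36.1 kcal/mol in electronic energy between the separate, relaxed molecules of the two sides at B3LYP/6-31G(d)//B3LYP-D3(BJ)/def2-SVP in the gas phase. Then comes a reaction energy of -35.4 kcal/mol in electronic energy between the separate, relaxed molecules of the two sides at B3LYP/def2-SVP//B3LYP-D3(BJ)/def2-SVP in the gas phase. The basis-set neighbour of the optimisation has a reaction energy of -32.7 kcal/mol in electronic energy between the separate, relaxed molecules of the two sides at B3LYP-D3(BJ)/def2-TZVP//B3LYP-D3(BJ)/def2-SVP in the gas phase. The row continues with a reaction energy of -45.0 kcal/mol in electronic energy between the separate, relaxed molecules of the two sides at M06-2X/6-31G(d)//B3LYP-D3(BJ)/def2-SVP in the gas phase. It closes with a reaction energy of -39.4 kcal/mol in electronic energy between the separate, relaxed molecules of the two sides at ωB97X-D/6-311+G(d,p)//B3LYP-D3(BJ)/def2-SVP in the gas phase.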